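Two bonded carbons, each bearing a hydroxyl group, stand at the centre of this reaction as drawn: `C[C:7](C)([OH:5])[C@@H:8](N)[OH:4]>>C[C:7](C)([OH:4])[C@H:8](N)[OH:5]`. In this step two carbon-oxygen bonds form and two carbon-oxygen bonds break; the steps of its class, steps that start from one molecule, taken from two public data sets and computed anew, all share this pattern of bonds between the same elements. Membership goes by the changing bonds and by which of them share an atom, not by what else the molecule bears; the largest member has 9 non-hydrogen atoms.

What stands on each of the two carbons? C7 bears two methyl groups and the hydroxyl oxygen O5, and its fourth bond goes to C8. C8 bears one hydrogen, an amino group and the hydroxyl oxygen O4. The reactant is thus an amino diol of seven non-hydrogen atoms, with nitrogen and oxygen on the same carbon at C8.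

Which bonds change, and between which atoms? C7-O5 breaks and C8-O4 breaks. C7-O4 forms and C8-O5 forms.

What is new in the product? C7 now bears O4 and C8 now bears O5, each oxygen as a hydroxyl group, and the configuration drawn at C8 is the opposite one.

What shape do the reacting atoms take between these two structures? At the saddle point, C7, C8, O4 and O5 form a ring of four atoms.

In this class one molecule passes through the saddle point; its barriers here are measured from the minimum at the reactant end of the path, at B3LYP-D3(BJ)/def2-SVP, gas phase, on that level's own geometries and harmonic frequencies. To the electronic barrier is added the change in zero-point energy, the energy that a molecule's vibrations keep even at absolute zero. -4.1 kcal/mol: that is the correction of this step, whose barrier is 81.9 kcal/mol in electronic energy and 77.8 kcal/mol with zero-point energy. Among 127 steps of this class the correction runs from -4.2 kcal/mol to -2.8 kcal/mol in four cases of five, with -3.4 kcal/mol as its median; the step told here lies inside that range. An estimate for a further step of the class: its electronic barrier with 3.4 kcal/mol taken off, give or take 0.8 kcal/mol; at least four counted steps in five bear that out. Checked on this step itself: 78.5 kcal/mol from the rule, 77.8 kcal/mol from the calculation, a distance of 0.7 kcal/mol, inside the margin.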